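`Fc1ccc([C:2]2=[CH:4][CH:3]=[CH:6][C@@H:9]2[SiH3:8])cc1>>Fc1ccc([C:2]2([SiH3:8])[CH:4]=[CH:3][CH:6]=[CH:9]2)cc1`

`CO[C:2]1=[CH:4][CH:3]=[CH:6][C@@H:9]1[SiH3:8]>>CO[C:2]1([SiH3:8])[CH:4]=[CH:3][CH:6]=[CH:9]1`

One class holds both reactions shown: taken from left to right as drawn, either one is a [1,5]-sigmatropic shift of a silyl group around a cyclopentadiene ring. In the 4-fluorophenyl member and the methoxy member alike, a five-membered carbon ring carries a silyl group and one other substituent on each side of the arrow. The left-hand side of each reaction is a cyclopentadiene with the silyl group on C9, a ring carbon that also bears a hydrogen, and the other substituent on the neighbouring ring carbon C2. The right-hand side is an isomeric cyclopentadiene in which C2 bears both the silyl group and the other substituent, while C9 keeps its hydrogen. The bond Si8-C2 forms and the bond Si8-C9 breaks. In the ring, C4-C3 and C9-C6 each rise to a double bond, and C2-C4 and C3-C6 each drop to a single bond. The one group that is changed is the substituent on C2: a 4-fluorophenyl group in the 4-fluorophenyl member, bound through an aryl ring carbon, and a methoxy group in the methoxy member, bound through its oxygen. On the left-hand side this group stands on C2, an atom whose bonds change, next to C9, which holds Si8. On the right-hand side it shares C2 with Si8.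

Reactants and products keep the structures optimised at B3LYP-D3(BJ)/def2-SVP, where their harmonic frequencies are computed as well; lower means further towards the negative; at 1.0 kcal/mol or less apart, two reaction energies are too close to call; the reaction energies compared come from the single level B3LYP-D3(BJ)/def2-SVP, for the gas phase; a reaction energy is, for both members, the difference between the reactant and the product, each at its lowest located minimum, left-hand side subtracted from right-hand side; free energy is meant at 298.15 K, with each molecule as an ideal gas at 1 atm. The reaction energies in electronic energy are 7.7 kcal/mol (the 4-fluorophenyl member) and 14.8 kcal/mol (the methoxy member); the difference comes to 7.1 kcal/mol, and the lower value belongs to the 4-fluorophenyl member. In free energy the 4-fluorophenyl member shows a reaction energy of 7.7 kcal/mol, the methoxy member one of 14.6 kcal/mol: the 4-fluorophenyl member is lower in reaction energy by 6.9 kcal/mol. The methoxy member's reaction energy less the 4-fluorophenyl member's equals the energy of an exchange on paper, in which the methoxy member's reaction runs forwards and the 4-fluorophenyl member's backwards. From electronic energy to free energy, 0.0 kcal/mol is the shift of the 4-fluorophenyl member's reaction energy and -0.2 kcal/mol that of the methoxy member's; with its sign, the difference is +7.1 kcal/mol before and +6.9 kcal/mol after the change, 0.2 kcal/mol apart. For this class the count runs over 127 pairs, which draw on 106 reactions: the median shift of a reaction energy is 0.3 kcal/mol in size, the median change of a difference 0.4 kcal/mol; eight in ten differences change by 0.7 kcal/mol or less; 108 pairs can be ranked in electronic energy, and in free energy the ranking is unchanged in 98, reversed in none and lost, as too close, in 10; that count includes this pair. For a pair of the class that was not counted, carry the difference in electronic energy over unchanged; eight times out of ten the difference in free energy lies within 0.7 kcal/mol of that; the ranking is kept in 98 of 108 ranked pairs; here the difference is no steadier than a single reaction energy, whose median shift is 0.3 kcal/mol against 0.4 kcal/mol; the counts compare one setting with the other and give no verdict on the harmonic treatment. Carried over unchanged, this pair's difference would be off by 0.2 kcal/mol, within the 0.7 kcal/mol allowed; the ranking is the same both times: the 4-fluorophenyl member lies lower in electronic energy and in free energy.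

How often such an estimate holds was counted on some computed cases of the class; for further cases it may hold less often.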